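We begin with the groups on the reacting atoms in `CS(=O)(=O)/[CH:7]=[CH:8]/[CH:4]=[CH2:3].O=C1NC(=O)[CH:9]=[CH:2]1>>CS(=O)(=O)[C@H:7]1[CH:8]=[CH:4][CH2:3][C@@H:2]2C(=O)NC(=O)[C@H:9]12`. A methylsulfonyl group sits on C7, at one end of the chain C7, C8, C4, C3, and the other end, C3, is a methylene end. In the second molecule C9 and C2 each carry a carbonyl group, and a nitrogen bridges the two carbonyls to make a five-membered ring. The step drawn here, read from left to right, is a Diels-Alder reaction. Two bonds form, C3-C2 and C7-C9, and a new six-membered ring closes onto the imide ring. C4-C8 rises to a double bond, while C3-C4, C8-C7 and C2-C9 each drop to a single bond. The transition state on this path is exo.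

How hard should this be? The forecaster reasoned that both partners were electron-poor, so the frontier orbitals should be poorly matched. It argued that the sulfonyl group would have to rotate out of conjugation as C7 became tetrahedral, and that this would cost energy. The forecaster reasoned that C3-C2 forming ahead of C7-C9 would soften that cost somewhat. It judged that the barrier would still stand above that of plain butadiene with the same partner. For the overall energy, the forecaster reasoned that trading two carbon-carbon pi bonds for two sigma bonds should release plenty of energy. It expected lost conjugation in both partners and the new fused ring to trim that gain. It also expected the sulfonyl group's stabilising of the diene to trim it further.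

Now we need a convention: the setting, unless another is named: electronic energy, ωB97M-V/def2-TZVP//B3LYP-D3(BJ)/def2-SVP, the gas phase, with a barrier measured from the separated molecules. On that footing the calculation gives a 16.6 kcal/mol barrier above the separated molecules, in electronic energy at ωB97M-V/def2-TZVP//B3LYP-D3(BJ)/def2-SVP in the gas phase. The blind forecast of 20.0 kcal/mol for the barrier in electronic energy above the separated molecules at ωB97M-V/def2-TZVP//B3LYP-D3(BJ)/def2-SVP in the gas phase turned out 3.4 kcal/mol too high.

We keep the saddle point and change the kind of energy. Zero-point energy comes in, and we have an 18.3 kcal/mol barrier above the separated molecules, in electronic energy with zero-point energy at ωB97M-V/def2-TZVP//B3LYP-D3(BJ)/def2-SVP in the gas phase. The enthalpy of activation is the difference in enthalpy between the saddle point and the separated molecules, with the zero-point and thermal terms carried along with the electronic energy. Here we write a 17.5 kcal/mol barrier above the separated molecules, in enthalpy at ωB97M-V/def2-TZVP//B3LYP-D3(BJ)/def2-SVP in the gas phase. Free energy brings us to a 31.9 kcal/mol barrier above the separated molecules, in free energy (harmonic, 1 atm) at ωB97M-V/def2-TZVP//B3LYP-D3(BJ)/def2-SVP in the gas phase. With the low modes treated apart, we reach a 32.4 kcal/mol barrier above the separated molecules, in free energy (low modes after Grimme, 1 atm) at ωB97M-V/def2-TZVP//B3LYP-D3(BJ)/def2-SVP in the gas phase. The standard state comes next, and the step stands at a 30.0 kcal/mol barrier above the separated molecules, in free energy (harmonic, 1 M) at ωB97M-V/def2-TZVP//B3LYP-D3(BJ)/def2-SVP in the gas phase. With both changes in place, we have a 30.5 kcal/mol barrier above the separated molecules, in free energy (low modes after Grimme, 1 M) at ωB97M-V/def2-TZVP//B3LYP-D3(BJ)/def2-SVP in the gas phase.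

We turn to the level of theory, and on the geometries optimised at B3LYP-D3(BJ)/def2-SVP, the saddle point's and those of the minima on both sides, the barrier in electronic energy above the separated molecules in the gas phase comes to 6.5 kcal/mol at B3LYP-D3(BJ)/def2-SVP, 16.0 kcal/mol at M06-2X/def2-TZVP, 10.8 kcal/mol at PBE0-D3(BJ)/def2-TZVP and 16.6 kcal/mol at ωB97M-V/def2-TZVP. Set against the geometry's own level, from B3LYP-D3(BJ)/def2-SVP to M06-2X/def2-TZVP//B3LYP-D3(BJ)/def2-SVP the barrier, counted from the separated molecules, rises by 9.5 kcal/mol; both barriers are in electronic energy in the gas phase. Likewise, from B3LYP-D3(BJ)/def2-SVP to PBE0-D3(BJ)/def2-TZVP//B3LYP-D3(BJ)/def2-SVP the barrier, counted from the separated molecules, rises by 4.3 kcal/mol; both barriers are in electronic energy in the gas phase.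

Where does the step lead? It shows a reaction energy of -43.8 kcal/mol between the minima at the two ends of the path, in electronic energy at ωB97M-V/def2-TZVP//B3LYP-D3(BJ)/def2-SVP in the gas phase. It also shows a reaction energy of -42.9 kcal/mol between the minima at the two ends of the path, in electronic energy at B3LYP-D3(BJ)/def2-SVP in the gas phase. The two sides show a reaction energy of -52.2 kcal/mol between the separate, relaxed molecules of the two sides, in electronic energy at ωB97M-V/def2-TZVP//B3LYP-D3(BJ)/def2-SVP in the gas phase. The blind forecast of -35.0 kcal/mol for the reaction energy in electronic energy between the separate, relaxed molecules of the two sides at ωB97M-V/def2-TZVP//B3LYP-D3(BJ)/def2-SVP in the gas phase turned out 17.2 kcal/mol too high.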